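At the reactant end of the path stand two partners, and the reaction as drawn is `COC(=O)[CH-:6][N+:8](=O)[O-].C[C:4](C)=[CH:2][CH:5]=[O:7]>>COC(=O)[C@@H:6]([N+:8](=O)[O-])[C:4](C)(C)/[CH:2]=[CH:5]\[O-:7]`. In `COC(=O)[CH-:6][N+:8](=O)[O-]` the carbon C6 carries the formal negative charge. It is bonded to one hydrogen, to the carbonyl carbon of the methyl ester group and to the nitrogen N8 of the nitro group. In `C[C:4](C)=[CH:2][CH:5]=[O:7]` the carbon C4 bears two methyl groups and no hydrogen, and it is double-bonded to C2. C2 is joined to C5, and C5 is double-bonded to O7. The atoms C4, C2, C5 and O7 form one unbranched chain in both drawings.

As drawn, from left to right, this step is a conjugate addition to an unsaturated carbonyl compound.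

One bond forms in the drawing, C6-C4. In the drawn product, `COC(=O)[C@@H:6]([N+:8](=O)[O-])[C:4](C)(C)/[CH:2]=[CH:5]\[O-:7]`, C4 has four carbon neighbours: the two methyl carbons, C2 and C6. C6 now carries its hydrogen, the ester group, the nitro group and C4. The formal negative charge stands on O7. Along the chain, C4-C2 drops to a single bond, C2-C5 rises to a double bond, and C5-O7 drops to a single bond. Three matters remain open in the drawing: the height of the barrier, the place of the transition state on the path, and the extent of the bond change there.

For all that comes next, energies are given in electronic energy at B3LYP-D3(BJ)/ma-def2-SVP (with p functions on hydrogen) in a conductor-like polarizable continuum model of dimethyl sulfoxide, unless something else is named, and a barrier is counted from the complex of the two partners; the geometries were optimised in that medium too. Throughout, the bond orders are of Wiberg's kind, in the IAO basis.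

The bond to watch on the way up is the new one, C6-C4. In the calculation, 51% into the stretch of the path in which the bonds change, the electronic energy at B3LYP-D3(BJ)/ma-def2-SVP (with p functions on hydrogen) in a conductor-like polarizable continuum model of dimethyl sulfoxide stands at 14.4 kcal/mol above the complex of the two partners; C6-C4 is 2.19 Å long (bond order 0.29).

At what point of the path is this bond half changed? C6-C4 is half changed at 64% of the stretch of the path in which the bonds change.

Where does the transition state lie? The transition state comes at 71% of that stretch.

How high is the barrier? The calculation gives a 16.6 kcal/mol barrier in electronic energy above the complex of the two partners at B3LYP-D3(BJ)/ma-def2-SVP (with p functions on hydrogen) in a conductor-like polarizable continuum model of dimethyl sulfoxide. Beside it stands a 16.7 kcal/mol barrier in electronic energy above the complex of the two partners at ωB97M-V/def2-TZVP//B3LYP-D3(BJ)/ma-def2-SVP (with p functions on hydrogen) in a conductor-like polarizable continuum model of dimethyl sulfoxide.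

How far has the bond change come at the transition state? Judged by how far the bond change has come at the transition state, 60% (under 40% early, over 60% late), the transition state is central; the per cent of the stretch says where it lies on the way, which is another measure.

For the course of the whole path, along the path the bonds change in one stage.

Subsequently, C6-C4 is the bond to read once more, now beyond the transition state: 99% into the stretch of the path in which the bonds change, the electronic energy at B3LYP-D3(BJ)/ma-def2-SVP (with p functions on hydrogen) in a conductor-like polarizable continuum model of dimethyl sulfoxide stands at 13.4 kcal/mol above the complex of the two partners; C6-C4 is 1.67 Å long (bond order 0.82).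

The step as a whole comes to a reaction energy of 12.4 kcal/mol in electronic energy between the minima at the two ends of the path at B3LYP-D3(BJ)/ma-def2-SVP (with p functions on hydrogen) in a conductor-like polarizable continuum model of dimethyl sulfoxide.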